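`CCC[C:7]1=[CH:3]CCC[C@H:5]1[N:2]=[N+:8]=[N-:9]`

N9-C3 has to form and N2-C5 has to break in `CCC[C:7]1=[CH:3]CCC[C@H:5]1[N:2]=[N+:8]=[N-:9]>>CCC[C:7]1=[CH:5]CCC[C@@H:3]1[N:9]=[N+:8]=[N-:2]`. As drawn, from left to right, this step is a [3,3]-sigmatropic shift of an allylic azide (Winstein rearrangement). The two sides of this step are mirror images of one molecule, which a drawing without stereo marks does not show: the step is degenerate.

Take nothing from the name; read the atoms instead. The ring holds six carbon atoms. A propyl chain stands on C7. On the left, C5 bears the azide through N2, N8 is the central nitrogen and N9 is the free end of the chain of three, while C7 carries the double bond to C3. On the right, C3 bears the azide through N9, N2 is the free end, and the double bond joins C7 to C5. So C7-C3 drops to a single bond and C5-C7 rises to a double bond. N8 stands between N2 and N9 on both sides. C3 and C5 are the two ring neighbours of C7. The drawing leaves the timing of N9-C3 and N2-C5 open, and the height of the path too. Each bond will be questioned where the path reaches it.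

Now the terms of the inquiry: what follows is electronic energy at B3LYP-D3(BJ)/def2-SVP in the gas phase wherever nothing else is named, with each barrier counted from the minimum at the reactant end of the path. Throughout, bond orders are Wiberg bond orders in the IAO basis.

Take N2-C5 and N9-C3 on the climb: what length and bond order does each have? At 25% of the stretch of the path in which the bonds change the electronic energy at B3LYP-D3(BJ)/def2-SVP in the gas phase is 18.5 kcal/mol above the minimum at the reactant end of the path, with N9-C3 at 2.47 Å (bond order 0.12), N2-C5 at 1.85 Å (0.60).

A sceptic wants the sequence as well: do N2-C5 and N9-C3 change together, or one after the other? Along the path N2-C5 changes before N9-C3.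

And where on that stretch does the transition state lie? The transition state lies at 49% of the stretch of the path in which the bonds change. Which of the two bonds has moved further at that saddle point? N2-C5 is further along than N9-C3 at the transition state. What, then, of the position of the transition state, judged by the bond changes? Judged by how far the bond changes have come at the transition state, 49% on average (under 40% early, over 60% late), the transition state is central; the per cent of the stretch says where it lies on the way, which is another measure.

And what does that saddle point cost? The climb comes out as a 23.1 kcal/mol barrier in electronic energy above the minimum at the reactant end of the path at B3LYP-D3(BJ)/def2-SVP in the gas phase. Beside it stands a 25.8 kcal/mol barrier in electronic energy above the minimum at the reactant end of the path at ωB97M-V/def2-TZVP//B3LYP-D3(BJ)/def2-SVP in the gas phase.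

Look again at N9-C3 and N2-C5, on the descent: what has become of each? At 97% of the stretch of the path in which the bonds change the electronic energy at B3LYP-D3(BJ)/def2-SVP in the gas phase is 8.5 kcal/mol above the minimum at the reactant end of the path, with N9-C3 at 1.56 Å (bond order 0.84), N2-C5 at 2.71 Å (0.03). At 97% of that stretch the path is not yet at its end: the energy there lies 9.4 kcal/mol above the minimum at the product end of the path. The calculation gives a reaction energy of -0.9 kcal/mol in electronic energy between the minima at the two ends of the path at B3LYP-D3(BJ)/def2-SVP in the gas phase.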